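The forecaster could see the structures, the bonds that change, the level, the medium and the questions asked. It could see no length, no bond order and no energy from the calculation. The step as drawn is `COC[C@H:7]1[CH:9]=[CH:3][CH2:8][S@:5](=O)[O:4]1>>COC/[CH:7]=[CH:9]\[CH:3]=[CH2:8].O=[S:5]=[O:4]`. As drawn, from left to right, this step is a retro-hetero-Diels-Alder loss of sulfur dioxide from a sultine to a diene. The reactant `COC[C@H:7]1[CH:9]=[CH:3][CH2:8][S@:5](=O)[O:4]1` has a ring of six atoms: C7, C9, C3, C8, S5 and O4. C7 carries the methoxymethyl arm, C8 is a methylene group joined to S5, and the double bond of the ring lies between C9 and C3. S5 also bears an oxygen outside the ring. C8-S5 and C7-O4 break, which releases `O=[S:5]=[O:4]` and leaves the diene `[CH2:8]=[CH:3]/[CH:9]=[CH:7]\COC`. In the drawn product, C9-C7 and C8-C3 rise to double bonds, C3-C9 drops to a single bond, and O4-S5 rises to a double bond.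

From these drawings the forecaster reasoned that the two breaking bonds were of different kinds. It expected the oxygen of the ether arm and the developing allylic character at C7 to stabilize positive charge at C7 as C7-O4 stretched, but it was mistaken about the ether oxygen, which is separated from C7 by a saturated carbon and withdraws electrons inductively. It expected the leaving oxygen to acquire negative character that sulfur would readily accept. On those grounds C7-O4 should be stretched well beyond its normal length at the transition state. The forecaster judged that C8-S5 would start from a greater length and would involve a softer, more polarizable sulfur. That bond was expected to sit at a considerable absolute distance. The forecaster reasoned that a conjugated diene and a very stable small molecule would form. It argued that a weak linkage around sulfur would keep the barrier down. The forecaster concluded that the transition state would be central in bond-breaking progress.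

The two breaking bonds are the place to begin. Along the computed path one finds C7-O4 measuring 1.44 Å at the reactant end of the path, then C7-O4 measuring 2.00 Å at the transition state. The forecast of 2.15 Å for C7-O4 was 0.15 Å too long, which counts as a hit. On the sulfur side of the ring, the calculation has C8-S5 measuring 1.87 Å at the reactant end of the path, then C8-S5 measuring 2.29 Å at the transition state. The forecast of 2.35 Å for C8-S5 was 0.06 Å too long, which counts as a hit.

How far have these bonds come? As a matter of convention, charges are IAO charges and bond orders are Wiberg bond orders in the IAO basis, at B3LYP-D3(BJ)/def2-SVP. The bond order of C8-S5 at the transition state, 0.40, and that of C7-O4, 0.36, are about the same. The carbon framework of the ring shows C9-C7 with a bond order of 1.38 at the transition state, C8-C3 with a bond order of 1.38 and C3-C9 with a bond order of 1.46. The sulfur unit has O4-S5 with a bond order of 1.11. Among the charges of that unit, the calculation sets -0.57 e on O4 at the reactant end of the path beside -0.71 e on O4 at the transition state, and 1.25 e on S5 at the reactant end of the path beside 1.27 e on S5 at the transition state. Measured as progress, C8-S5 has covered 54% of the way to its product bond order, and C7-O4 has covered 61% of the way to its product bond order. The two breaking bonds have made 58% of their change in bond order on average, alongside a synchronicity of 0.94 at the transition state. The path runs in one stage. The blind forecast that the transition state would be central holds: this is a central transition state.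

The energies of the step remain. Energies are given in electronic energy at M06-2X/def2-TZVP//B3LYP-D3(BJ)/def2-SVP in the gas phase, unless something else is named, and a barrier is counted from the minimum at the reactant end of the path. The path computed for this step runs through the endo saddle point. For the step as a whole, the balance comes to a reaction energy of 10.1 kcal/mol in electronic energy between the minima at the two ends of the path at M06-2X/def2-TZVP//B3LYP-D3(BJ)/def2-SVP in the gas phase. Does the surrounding medium move the barrier? Going from the gas phase to the SMD (solvation model based on density) continuum model of acetonitrile at B3LYP-D3(BJ)/def2-SVP, in electronic energy, moves the barrier, counted from the reactant at its lowest located minimum, by 0.0 kcal/mol, which counts as about the same. Going from the gas phase to the SMD (solvation model based on density) continuum model of toluene at B3LYP-D3(BJ)/def2-SVP, in electronic energy, moves the barrier, counted from the reactant at its lowest located minimum, by 0.0 kcal/mol, which counts as about the same. The height of the barrier itself comes next. Keeping the structures of the saddle point and of the minima on both sides as B3LYP-D3(BJ)/def2-SVP gave them, the barrier in electronic energy above the minimum at the reactant end of the path in the gas phase is 21.4 kcal/mol at B3LYP-D3(BJ)/def2-SVP, 21.5 kcal/mol at B3LYP/6-31G(d), 20.6 kcal/mol at B3LYP-D3(BJ)/6-31G(d), 30.9 kcal/mol at M06-2X/6-31G(d) and 27.8 kcal/mol at M06-2X/def2-TZVP. The blind forecast of 23.0 kcal/mol for the barrier in electronic energy above the minimum at the reactant end of the path at M06-2X/def2-TZVP//B3LYP-D3(BJ)/def2-SVP in the gas phase was 4.8 kcal/mol too low.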